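The bromo member: `Br[C@H:4]1[CH:1]=[CH:3][S:8]1>>Br/[CH:4]=[CH:1]/[CH:3]=[S:8]`. The 4-fluorophenyl member: `Fc1ccc([C@H:4]2[CH:1]=[CH:3][S:8]2)cc1>>Fc1ccc(/[CH:4]=[CH:1]/[CH:3]=[S:8])cc1`. The pair shown is made of two reactions of a single class: from left to right as drawn, a four-electron ring opening of a 2H-thiete each time.

The single change between the two structures is one group: a bromine atom in the bromo member, a 4-fluorophenyl ring in the 4-fluorophenyl member. On the left-hand side of each reaction stands a four-membered ring of one sulfur atom and three carbon atoms. Within that ring, S8 is bonded to C3 and to C4, C4 is bonded to C1, and C3-C1 is a double bond. On the right-hand side of each reaction stands an open chain, its atoms in the order C4, C1, C3, S8. The bond changes are the same in both members. S8-C4 breaks, and the ring is gone. C1-C4 rises to a double bond. S8-C3 rises to a double bond. C3-C1 drops to a single bond. The changed group sits directly on C4 on both sides. On the left-hand side, C4 is the ring carbon that carries this group and one hydrogen, bonded to S8. On the right-hand side, the group stands on the C4 end of the chain, at one end of the new C1-C4 double bond, and the carbon-sulfur double bond stands at the other end of the chain.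

The structures of reactants and products were optimised once, at B3LYP-D3(BJ)/def2-SVP, and both levels use them; what is compared throughout is the electronic reaction energy in the gas phase; lower means more negative or less positive, and a lower member is named only where the two differ by more than 1.0 kcal/mol; a reaction energy is, for both members, the difference between the reactant and the product, each at its lowest located minimum, left-hand side subtracted from right-hand side. The reaction energies at B3LYP-D3(BJ)/def2-SVP are -11.1 kcal/mol (the bromo member) and -14.7 kcal/mol (the 4-fluorophenyl member): the 4-fluorophenyl member is lower in reaction energy by 3.6 kcal/mol. The bromo member's reaction energy at ωB97M-V/def2-TZVP amounts to -4.5 kcal/mol, the 4-fluorophenyl member's to -7.1 kcal/mol; the 4-fluorophenyl member's reaction energy is the lower of the two, by 2.6 kcal/mol. Run the 4-fluorophenyl member's reaction forwards and the bromo member's backwards, on paper: the energy of that exchange is the 4-fluorophenyl member's reaction energy less the bromo member's. Putting ωB97M-V/def2-TZVP in place of B3LYP-D3(BJ)/def2-SVP shifts the bromo member's reaction energy by +6.6 kcal/mol and the 4-fluorophenyl member's by +7.6 kcal/mol; with its sign, the difference is -3.6 kcal/mol before and -2.6 kcal/mol after the change, 1.0 kcal/mol apart. For this class the count runs over 54 pairs, which draw on 45 reactions: one reaction energy shifts by 6.2 kcal/mol and a pair's difference by 1.0 kcal/mol (median sizes); in eight pairs out of ten the difference changes by 1.8 kcal/mol at most; ranking is possible at B3LYP-D3(BJ)/def2-SVP for 40 pairs: at ωB97M-V/def2-TZVP the ranking comes out the same in 35, opposite in none, too close to call in 5; this pair was itself counted. On a further pair from this class, carry the difference at B3LYP-D3(BJ)/def2-SVP over unchanged; eight times out of ten the difference at ωB97M-V/def2-TZVP lies within 1.8 kcal/mol of that; of the 40 ranked pairs the ranking survives in 35; the 1.0 kcal/mol of a difference compares with 6.2 kcal/mol for a reaction energy on its own: at least double; what is measured is the change of level, not the error of either level. This pair's own difference changes by 1.0 kcal/mol between the two settings, within the rule's 1.8 kcal/mol; the ranking is the same both times: the 4-fluorophenyl member lies lower at B3LYP-D3(BJ)/def2-SVP and at ωB97M-V/def2-TZVP.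

How often such an estimate holds was counted on some computed cases of the class; for further cases it may hold less often.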